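`C[C:5]#[N+:1][O-:8].c1coc([C:6]#[N:9])n1>>C[c:5]1[n:1][o:8][c:6](-c2ncco2)[n:9]1`

`C[C:5]#[N+:1][O-:8].COC[C:6]#[N:9]>>COC[c:6]1[o:8][n:1][c:5](C)[n:9]1`

Read from left to right, both reactions drawn here are of one class: each is a 1,3-dipolar cycloaddition of a nitrile oxide to a cyano group.

One change between the two drawings: the group on C6. The oxazol-2-yl member has an oxazole ring there, five-membered, attached through the ring carbon that lies between its oxygen and its nitrogen. The methoxymethyl member has a methylene carbon there, carrying a methoxy group. C6 is a reacting atom, and the changed group sits directly on it.

Everything else is shared. One partner in both reactions is the same nitrile oxide: methyl on C5, C5 triple-bonded to N1, N1 formally positive and singly bonded to O8, O8 formally negative. The other partner is a nitrile, with C6 triple-bonded to N9 in its cyano group. In both reactions C5-N9 forms and O8-C6 forms; no bond is drawn as broken. The triple bonds C5-N1 and N9-C6 each end up as bonds of the new ring. That ring has five atoms, running O8, N1, C5, N9, C6 and back to O8, and the formal charges are gone. Each product is this ring with methyl on C5 and the member's group on C6; in the oxazol-2-yl member that makes two five-membered rings joined by a single bond.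

The barriers are given in electronic energy, all of them at B3LYP-D3(BJ)/def2-SVP; at 1.0 kcal/mol or less a gap counts as too close to call; both members' barriers are counted from the separated molecules; the energies in both media rest on the geometries optimised in the gas phase.

In the gas phase one finds a barrier of 10.1 kcal/mol for the oxazol-2-yl member and of 8.5 kcal/mol for the methoxymethyl member, a gap of 1.6 kcal/mol with the methoxymethyl member as the lower.

In a conductor-like polarizable continuum model of acetonitrile the calculation gives 12.7 kcal/mol for the oxazol-2-yl member and 12.9 kcal/mol for the methoxymethyl member; the gap, 0.2 kcal/mol, is too close to call.

Between the gas phase and the conductor-like model of acetonitrile the two barriers move by +2.6 kcal/mol (the oxazol-2-yl member) and +4.4 kcal/mol (the methoxymethyl member): the gap (the methoxymethyl member's barrier less the oxazol-2-yl member's) goes from -1.6 kcal/mol to +0.2 kcal/mol and so moves by 1.8 kcal/mol.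

For the 60 pairs counted in this class, which 45 reactions make up, a single barrier moves by a median of 4.0 kcal/mol, the gap of a pair by a median of 0.2 kcal/mol, signs left aside; eight of ten gaps stay within 0.7 kcal/mol; among the 44 pairs with a called gap in the gas phase the order is the same in the conductor-like model of acetonitrile for 38, the other way round for none and too close to call for 6; this pair is among those counted.

When a further pair of the class is taken up, the gap in the gas phase stands for the gap in the conductor-like model of acetonitrile, give or take 0.7 kcal/mol in eight cases of ten; against a gap's 0.2 kcal/mol, a barrier's own median move is 4.0 kcal/mol: twice as much or more; none of these numbers says how accurate the continuum model is.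

For this pair the gap's move is 1.8 kcal/mol: beyond the 0.7 kcal/mol that covers eight cases of ten; the pair's order, called in the gas phase, comes too close to call in the conductor-like model of acetonitrile.

How often such an estimate holds was counted on some computed cases of the class; for further cases it may hold less often.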